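`CC(=O)O[C@@H:3]1[CH:7]=[C:9](C(F)(F)F)[O:8]1>>CC(=O)O/[CH:3]=[CH:7]/[C:9](C(F)(F)F)=[O:8]`

`C[Si](C)(C)[C@H:3]1[CH:7]=[C:9](C(F)(F)F)[O:8]1>>C[Si](C)(C)/[CH:3]=[CH:7]/[C:9](C(F)(F)F)=[O:8]`

Read from left to right, both reactions drawn here are of one class: each is a four-electron ring opening of a 2H-oxete.

Both reactants are built on the same four-membered ring of C3, C7, C9 and O8, with a double bond drawn between C7 and C9 and a single bond closing the ring between O8 and C3. In both, C9 carries a trifluoromethyl group and C3 is a stereocentre bearing one hydrogen atom. Both reactions open the ring in the same way: O8-C3 breaks, O8-C9 rises to a double bond, C7-C3 rises to a double bond, and C9-C7 drops to a single bond.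

The one group that is changed stands on C3, a ring atom that loses a bond. The acetoxy member has an acetoxy group there, joined to C3 through an oxygen atom. The trimethylsilyl member has a trimethylsilyl group there, joined to C3 through silicon. In each reactant this group is bonded directly to a reacting atom, across the ring from C9.

Each product is an open-chain trifluoromethyl ketone. Its carbonyl group is C9 and O8, and the changed group remains on C3, drawn trans to C9 across the new alkene.

The kind of energy and the medium stay the same throughout: electronic energy, in the gas phase; which barrier is the lower is said only for gaps over 1.0 kcal/mol; for either member a barrier is the height above the reactant at its lowest located minimum; no structure is optimised anew for either level: the geometries are those of B3LYP-D3(BJ)/def2-SVP.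

At B3LYP-D3(BJ)/def2-SVP the barrier is 14.4 kcal/mol for the acetoxy member and 25.5 kcal/mol for the trimethylsilyl member, a gap of 11.1 kcal/mol with the acetoxy member as the lower.

The acetoxy member's barrier stands at 12.8 kcal/mol and the trimethylsilyl member's at 22.9 kcal/mol at B3LYP-D3(BJ)/def2-TZVP, a gap of 10.1 kcal/mol with the acetoxy member as the lower.

The change from B3LYP-D3(BJ)/def2-SVP to B3LYP-D3(BJ)/def2-TZVP moves the acetoxy member's barrier by -1.6 kcal/mol and the trimethylsilyl member's by -2.6 kcal/mol; taken as the trimethylsilyl member's barrier less the acetoxy member's, the gap is +11.1 kcal/mol at B3LYP-D3(BJ)/def2-SVP and +10.1 kcal/mol at B3LYP-D3(BJ)/def2-TZVP, a move of 1.0 kcal/mol.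

Across 368 counted pairs of 264 reactions in this class, the sizes of the moves have these medians: 1.8 kcal/mol for a barrier, 0.3 kcal/mol for a gap; for eight of ten gaps the move is 0.6 kcal/mol or less; 296 of the pairs have a gap that is called at B3LYP-D3(BJ)/def2-SVP: at B3LYP-D3(BJ)/def2-TZVP the order is kept in 291 of these, turned round in none and too close to call in 5; this pair is one of those counted.

With a further pair of the class in view, take the gap at B3LYP-D3(BJ)/def2-SVP as the estimate of the gap at B3LYP-D3(BJ)/def2-TZVP, usually to within 0.6 kcal/mol; against a gap's 0.3 kcal/mol, a barrier's own median move is 1.8 kcal/mol: twice as much or more; what is counted is what the change of level does to a pair's gap, not the error of either level.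

Worked on this pair: a move of 1.0 kcal/mol, beyond the allowance of 0.6 kcal/mol; and the order stands: the lower barrier is the acetoxy member's at B3LYP-D3(BJ)/def2-SVP and at B3LYP-D3(BJ)/def2-TZVP.

How often such an estimate holds was counted on some computed cases of the class; for further cases it may hold less often.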